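Three groups sit on the reacting carbons of `O=c1o[cH:6][cH:9][c:1](C(F)(F)F)[cH:4]1.CO[C:2]#[C:5]C>>CO[C:2]1=[C:5](C)[C@@H:6]2OC(=O)[C@H:4]1[C:1](C(F)(F)F)=[CH:9]2`: a trifluoromethyl group on C1, a methoxy group on C2 and a methyl group on C5. The step drawn here, read from left to right, is a Diels-Alder reaction of a 2-pyrone with an alkyne. The pyrone `O=c1[cH:4][c:1](C(F)(F)F)[cH:9][cH:6]o1` is a six-membered ring of five carbons and one oxygen, with a carbonyl group at the ring carbon that lies between the ring oxygen and C4. Going round the ring from that carbonyl carbon, the atoms run C4, C1, C9, C6 and the ring oxygen. C4 therefore stands next to the carbonyl carbon and C6 next to the ring oxygen, and C4, C9 and C6 each bear one hydrogen. Drawn with alternating bonds, the ring has its two carbon-carbon double bonds at C4-C1 and C9-C6. The alkyne `C[C:5]#[C:2]OC` has the triple bond C2-C5, and neither of its two carbons bears a hydrogen. Two bonds form: C4-C2 joins the pyrone carbon next to the carbonyl group to the methoxy-bearing alkyne carbon, and C6-C5 joins the pyrone carbon next to the ring oxygen to the methyl-bearing alkyne carbon. In the same step C4-C1 and C9-C6 each drop to a single bond, C1-C9 rises to a double bond, and the triple bond C2-C5 becomes a double bond. The product `CO[C:2]1=[C:5](C)[C@H:6]2[CH:9]=[C:1](C(F)(F)F)[C@@H:4]1C(=O)O2` is bicyclic: a new six-membered carbon ring of C4, C2, C5, C6, C9 and C1 is spanned between C4 and C6 by a lactone bridge of two atoms, the carbonyl carbon and the former ring oxygen. C4 and C6 are the two bridgeheads, each bearing one hydrogen; the double bond C2-C5 carries the methoxy and methyl groups, and the double bond C1-C9 carries the trifluoromethyl group. Barriers from the separated molecules, in electronic energy, in the gas phase, on geometries optimised at B3LYP-D3(BJ)/def2-SVP. -1.2 kcal/mol: by so much this step's barrier moves from M06-2X/def2-TZVP, 23.0 kcal/mol, to ωB97M-V/def2-TZVP, 21.8 kcal/mol. Among the 77 steps of its class computed alike the median move is -0.6 kcal/mol; between -0.9 kcal/mol and +0.1 kcal/mol lie eight of ten: this step lies under the lower end of that span. In eight of ten or more of these steps the class's median, added to the barrier at M06-2X/def2-TZVP, gave the barrier at ωB97M-V/def2-TZVP to within 0.7 kcal/mol: on a next step of the class computed alike allow for that much. On this step itself 23.0 kcal/mol with the median added gives 22.4 kcal/mol, 0.6 kcal/mol from the 21.8 kcal/mol at ωB97M-V/def2-TZVP: within that allowance; that allowance is the span's longer side: a step can lie beyond the nearer end of the span and within the allowance; taken as it is, the barrier at M06-2X/def2-TZVP misses that at ωB97M-V/def2-TZVP by 1.2 kcal/mol; this step is one of the 77 steps counted.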